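Start with the drawing, and ask which groups sit on or next to the reacting atoms: `CC1(N)[CH2:8][CH:9]1[OH:3].[CH2:5]=[CH2:6]>>CC(N)([CH2:8][CH2:6][CH3:5])[CH:9]=[O:3]`. The steps classed with this one are steps that start from two molecules, taken from a public data set and computed anew; they share one pattern of bonds with it: a carbon-carbon bond forms, a carbon-hydrogen bond forms, a carbon-carbon bond breaks, a hydrogen-oxygen bond breaks, a carbon-oxygen single bond becomes a double bond and a carbon-carbon double bond becomes a single bond. The sorting looks at the changing bonds and at which of them share an atom, at nothing beyond in the molecules; the members hold up to 10 non-hydrogen atoms.

What are the two molecules? One is a cyclopropanol, a three-membered ring of carbons. C9 is the ring carbon that bears one hydrogen and the hydroxyl group, O3 with H3. C8 is the ring's methylene carbon. The third ring carbon carries a methyl group and an amino group, and it is bonded to both C8 and C9, which puts those two groups next to both reacting ring carbons. The other molecule is ethene, with C5 and C6 as its two methylene ends. Which bonds change? In the cyclopropanol, O3-H3 breaks, C8-C9 breaks and the ring opens, while C9-O3 rises to a double bond. In ethene, C6-C5 drops to a single bond. Two bonds form: C8-C6 joins the ring methylene to ethene, and C5-H3 puts the hydroxyl hydrogen on the other ethene carbon. At the saddle point, H3, O3, C9, C8, C6 and C5 form a ring of six atoms. And what is new in the product? The carbon with the methyl and amino groups now bears an aldehyde group, built on C9 and O3, and a propyl chain running through C8 and C6 to C5, which ends it as a methyl group.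

B3LYP-D3(BJ)/def2-SVP, gas phase, for energies, geometries and harmonic frequencies alike; in this class two molecules meet at the saddle point, and both barriers count from the separated molecules. A barrier with zero-point energy is the electronic barrier plus the change in the energy that vibrations retain at absolute zero. For this step the calculation gives 38.4 kcal/mol in electronic energy and 36.6 kcal/mol with zero-point energy: its correction is -1.8 kcal/mol. Counted over 67 of the class's steps, the correction has a median of -2.2 kcal/mol; the middle four fifths reach from -3.3 kcal/mol to -1.3 kcal/mol; the step told here lies inside that range. An estimate for a further step of the class: its electronic barrier with 2.2 kcal/mol taken off, give or take 1.1 kcal/mol; at least four counted steps in five bear that out. What the median correction gives here, 36.2 kcal/mol, misses the computed 36.6 kcal/mol by 0.4 kcal/mol: inside the margin. With the geometries unchanged, a better level, ωB97M-V/def2-TZVP, gives this step an electronic barrier of 45.9 kcal/mol.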